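Bonds to make in `[CH2:1]=[S+:9][O-:8].COC(=O)[C:7]#[C:3]C(F)(F)F>>COC(=O)[C:7]1=[C:3](C(F)(F)F)[O:8][S:9][CH2:1]1`: C1-C7 and O8-C3, two new bonds, and none drawn as breaking. On the left, C1 is the methylene end of the sulfine, joined to S9, which carries the positive charge, while O8 holds the negative one. On the alkyne, C7 bears the ester group and C3 bears the trifluoromethyl group. So the methylene carbon goes to the ester-bearing carbon, and the oxygen goes to the carbon with the trifluoromethyl group. C1-S9 drops to a single bond. C7-C3, triple on the left, is a double bond on the right. The product is a five-membered ring of C1, S9, O8, C3 and C7, with both formal charges gone.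

The step drawn here, read from left to right, is a 1,3-dipolar cycloaddition of a sulfine (a thiocarbonyl oxide) to an alkyne.

The saddle point and the minima on both sides were optimised at B3LYP-D3(BJ)/def2-SVP; every other level here is a single point on those structures. At the saddle point the reacting atoms form a ring of five atoms. Open questions for later me: how high is this saddle point at the level where it was found? What do the other levels give for it? And what becomes of the reaction energy?

Unless something else is named, an energy here is an electronic energy at B3LYP-D3(BJ)/def2-SVP in the gas phase, and a barrier is counted from the separated molecules. The calculation gives a barrier of 6.4 kcal/mol in electronic energy above the separated molecules at B3LYP-D3(BJ)/def2-SVP in the gas phase.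

Now the single points, with the two levels that share a functional taken as a pair. The saddle point comes out with a barrier of 11.2 kcal/mol in electronic energy above the separated molecules at ωB97X-D/def2-SVP//B3LYP-D3(BJ)/def2-SVP in the gas phase. Its partner in that pair, on the other basis set, shows a barrier of 19.5 kcal/mol in electronic energy above the separated molecules at ωB97X-D/def2-TZVP//B3LYP-D3(BJ)/def2-SVP in the gas phase. The remaining level, another functional on that basis set, carries a barrier of 16.2 kcal/mol in electronic energy above the separated molecules at ωB97M-V/def2-TZVP//B3LYP-D3(BJ)/def2-SVP in the gas phase.

Now the product end of the step. The geometry's own level computes a -73.0 kcal/mol reaction energy in electronic energy between the separate, relaxed molecules of the two sides at B3LYP-D3(BJ)/def2-SVP in the gas phase. In the same order as before, the single points yield a -76.9 kcal/mol reaction energy in electronic energy between the separate, relaxed molecules of the two sides at ωB97X-D/def2-SVP//B3LYP-D3(BJ)/def2-SVP in the gas phase. Next comes a -56.5 kcal/mol reaction energy in electronic energy between the separate, relaxed molecules of the two sides at ωB97X-D/def2-TZVP//B3LYP-D3(BJ)/def2-SVP in the gas phase. The remaining level has a -59.4 kcal/mol reaction energy in electronic energy between the separate, relaxed molecules of the two sides at ωB97M-V/def2-TZVP//B3LYP-D3(BJ)/def2-SVP in the gas phase.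

Back to the barrier: how large is each difference from the geometry's own level? Going from B3LYP-D3(BJ)/def2-SVP to ωB97X-D/def2-SVP//B3LYP-D3(BJ)/def2-SVP, in electronic energy in the gas phase, raises the barrier, counted from the separated molecules, by 4.8 kcal/mol. For its partner, going from B3LYP-D3(BJ)/def2-SVP to ωB97X-D/def2-TZVP//B3LYP-D3(BJ)/def2-SVP, in electronic energy in the gas phase, raises the barrier, counted from the separated molecules, by 13.1 kcal/mol. And for the remaining level, going from B3LYP-D3(BJ)/def2-SVP to ωB97M-V/def2-TZVP//B3LYP-D3(BJ)/def2-SVP, in electronic energy in the gas phase, raises the barrier, counted from the separated molecules, by 9.7 kcal/mol.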